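Which bonds have to change in `O(C(N(C[CH:9]=[CH2:6])c1[c:7]cc(c(N)n1)/N=C(c1ccccc1)/C=C(/O)OCC)=O)CC>>C1[CH:9][CH2:6][c:7]2c(N1C(=O)OCC)nc(N)c(c2)/N=C(/C=C(\OCC)O)c1ccccc1`? C6-C7 forms. C6-C9 drops to a single bond. Read left to right, the step is a six-membered ring closure by an aryl radical onto an allyl group.

A sceptic reads the drawing closely before claiming anything. C7 is the ring carbon with the open valence, and its neighbour in the ring carries the nitrogen that holds the allyl group. That nitrogen also bears the ester group. C6 is the terminal methylene of the allyl group, and C9 is the carbon next to it. In the product the open valence is drawn on C9, and the new ring holds that nitrogen, its methylene, C9, C6, C7 and the ring carbon next to C7.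

What has to be known now? How close do C6 and C7 come at the transition state? How much of the double bond between C6 and C9 has gone there? What is the barrier, and where does the product lie?

The computation shows C6-C7 at 2.32 Å in the transition state, against C6-C7 at 1.51 Å at the path's product end. Three structures describe the other bond: C6-C9 at 1.32 Å in the path's first minimum, C6-C9 at 1.35 Å at the transition state, and C6-C9 at 1.49 Å at the path's product end.

Distances carry no energy, and the barrier remains to be asked about. One thing has to be fixed before any energy: the zero is the reactant-side minimum, in gas-phase electronic energy. OrbMol v2 (a neural network potential) produced the geometries and energies. How high, then? The step has a 7.9 kcal/mol barrier. And where does the product lie? The calculation yields a reaction energy of -36.5 kcal/mol, between the two end minima. The path was followed from one initial conformer. The potential was trained to match ωB97M-V in def2-TZVPD.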